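Notes on the step with `[CH2:3]=[CH2:6]` and `NO[CH:8]([OH:1])[C:7](=O)O`. C8 carries a hydroxyl group (O1, with H1 on it) and an aminooxy group, and it is bonded to C7, the carbon of the carboxylic acid group. The other partner is bare: two methylene ends, C3 and C6, with no substituent on either.

Now the atoms, from the drawings. The products are propanoic acid, `[CH3:3][CH2:6][C:7](=O)O`, and `NO[CH:8]=[O:1]`. In the same step C3-H1 forms, H1-O1 breaks, C6-C7 forms and C7-C8 breaks. C8-O1 rises to a double bond and C6-C3 drops to a single bond. At the saddle point the reacting atoms C3, C6, C7, C8, O1 and H1 form a ring of six atoms.

The saddle point and the minima on both sides were optimised at B3LYP-D3(BJ)/def2-SVP in the gas phase. The other two levels are single points on those structures. What does each level do to the barrier of this step? How high is the barrier at each? And what of the energy between the two sides? For the bookkeeping, energies are given in electronic energy at B3LYP-D3(BJ)/def2-SVP in the gas phase, unless something else is named, and a barrier is counted from the separated molecules.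

Start with the dispersion term. At B3LYP-D3(BJ)/def2-SVP, in electronic energy, the D3(BJ) dispersion term lowers the barrier, counted from the separated molecules, by 6.8 kcal/mol. Next comes M06-2X/def2-TZVP, with the structures kept as they are. Set against B3LYP-D3(BJ)/def2-SVP, M06-2X/def2-TZVP//B3LYP-D3(BJ)/def2-SVP raises the barrier, counted from the separated molecules, by 10.9 kcal/mol, both in electronic energy in the gas phase.

Now the barriers themselves, in the same order, beginning at the level of the optimisation. For this step the calculation has a barrier of 49.4 kcal/mol in electronic energy above the separated molecules at B3LYP-D3(BJ)/def2-SVP in the gas phase. The first single point comes to a barrier of 56.2 kcal/mol in electronic energy above the separated molecules at B3LYP/def2-SVP//B3LYP-D3(BJ)/def2-SVP in the gas phase. The second single point comes to a barrier of 60.3 kcal/mol in electronic energy above the separated molecules at M06-2X/def2-TZVP//B3LYP-D3(BJ)/def2-SVP in the gas phase.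

Last, the two sides of the step, with the saddle point set aside, and again the same order of levels. Going from the reactants to propanoic acid and its partner, the optimisation level has a reaction energy of -31.8 kcal/mol in electronic energy between the separate, relaxed molecules of the two sides at B3LYP-D3(BJ)/def2-SVP in the gas phase. The first single point stands at a reaction energy of -31.9 kcal/mol in electronic energy between the separate, relaxed molecules of the two sides at B3LYP/def2-SVP//B3LYP-D3(BJ)/def2-SVP in the gas phase. The second single point stands at a reaction energy of -28.4 kcal/mol in electronic energy between the separate, relaxed molecules of the two sides at M06-2X/def2-TZVP//B3LYP-D3(BJ)/def2-SVP in the gas phase.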